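`O=[S@:8](c1ccccc1)[O:4][CH2:9][C:3](c1ccoc1)=[CH2:6]`

Start with C6-S8, the bond to be made, and C9-O4, the bond to be broken, and find them in the reaction as drawn: `O=[S@:8](c1ccccc1)[O:4][CH2:9][C:3](c1ccoc1)=[CH2:6]>>O=[S:8](c1ccccc1)([CH2:6][C:3](c1ccoc1)=[CH2:9])=[O:4]`. As drawn, from left to right, this step is a [2,3] rearrangement of an allyl sulfinate to an allyl sulfone. What is the reactant? Its sulfur, S8, carries a phenyl ring, a doubly bonded oxygen that bears no label, and the singly bonded oxygen O4, and the drawing gives S8 a defined configuration. O4 links S8 to the methylene carbon C9. C9 is joined to C3, and C3 bears a furan ring, attached through a ring carbon that has no bond to the ring oxygen. The double bond of this allyl unit lies between C3 and the terminal methylene carbon C6. Where does the new bond reach? S8 and C6 have no bond in the reactant, and they stand at the two ends of the chain S8, O4, C9, C3, C6. How many atoms lie between them? Three: O4, C9 and C3. At the saddle point the reacting atoms form a ring of five atoms. What is new in the product? C3-C9 rises to a double bond, C6-C3 drops to a single bond, and O4-S8 rises to a double bond. S8 now bears C6, the phenyl ring and two doubly bonded oxygens, and C9 is the terminal methylene carbon. Both barriers start from the reactant at its lowest located minimum; B3LYP-D3(BJ)/def2-SVP, gas phase, is the level of geometries, harmonic frequencies and energies alike; in this class one molecule passes through the saddle point. Zero-point energy is what a molecule's vibrations keep at absolute zero; a barrier takes in its change from starting point to saddle point. For this step the calculation gives 38.3 kcal/mol in electronic energy and 36.8 kcal/mol with zero-point energy: its correction is -1.5 kcal/mol. 98 steps counted for the class: a median correction of -1.2 kcal/mol, four in five between -1.5 kcal/mol and -0.9 kcal/mol; this step's correction lies at the lower end of that range. The class's lesson for a further step: electronic barrier less 1.2 kcal/mol for the barrier with zero-point energy; a margin of 0.3 kcal/mol covered at least four in five counted steps. 38.3 kcal/mol less 1.2 kcal/mol leaves 37.1 kcal/mol; computed: 36.8 kcal/mol; the gap, 0.3 kcal/mol, lies inside the margin.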